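`C[C:7]#[N+:1][S-:5].C[C:6](c1cccnc1)=[CH2:2]>>C[C:7]1=[N:1][S:5][CH2:2][C@@:6]1(C)c1cccnc1`

`FC(F)(F)[C:7]#[N+:1][S-:5].C[C:6](c1cccnc1)=[CH2:2]>>C[C@:6]1(c2cccnc2)[C:7](C(F)(F)F)=[N:1][S:5][CH2:2]1`

The pair shown is made of two reactions of a single class: from left to right as drawn, a 1,3-dipolar cycloaddition of a nitrile sulfide to an alkene each time.

The methyl member and the trifluoromethyl member share their alkene: C6 carries a methyl group and a pyridine ring, and is doubly bonded to the methylene end C2. They also share the chain of the nitrile sulfide, with C7 triply bonded to N1, N1 singly bonded to S5, a formal positive charge on N1 and a formal negative charge on S5. Each left-hand side is therefore two separate molecules. Each right-hand side is a single neutral molecule with a five-membered ring. Read round, that ring runs C7, N1, S5, C2, C6 and back to C7. Two bonds form, the same two in both members: C7-C6 and S5-C2. C6-C2 drops to a single bond, and C7-N1, triple on the left-hand side, is double on the right-hand side. No bond between two atoms is gone. C6 ends up with four carbon neighbours.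

The one group changed is the one on C7: a methyl group in the methyl member, a trifluoromethyl group in the trifluoromethyl member. On both sides it sits directly on an atom whose bonds change. On the left-hand side that atom is the carbon end of the nitrile sulfide, and on the right-hand side it is the ring atom bonded to N1 and C6.

The structures of reactants and products were optimised once, in the gas phase, and both media use them; reaction energies are ranked with their signs, the more negative being the lower, and not ranked at 1.0 kcal/mol or less apart; for both members the reaction energy is taken between the separate, relaxed molecules of the two sides, right-hand side less left-hand side; the level B3LYP-D3(BJ)/def2-SVP and electronic energy are common to the four reaction energies.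

The reaction energies in the gas phase are -39.6 kcal/mol (the methyl member) and -49.5 kcal/mol (the trifluoromethyl member); the difference comes to 9.9 kcal/mol, and the lower value belongs to the trifluoromethyl member.

In a conductor-like polarizable continuum model of toluene the reaction energy of the methyl member is -37.7 kcal/mol and that of the trifluoromethyl member -50.2 kcal/mol, so that the trifluoromethyl member lies 12.5 kcal/mol lower.

On paper, the trifluoromethyl member's reaction forwards and the methyl member's backwards add up to an exchange, whose energy is the trifluoromethyl member's reaction energy less the methyl member's.

Putting the conductor-like model of toluene in place of the gas phase shifts the methyl member's reaction energy by +1.9 kcal/mol and the trifluoromethyl member's by -0.7 kcal/mol: the difference goes from -9.9 kcal/mol to -12.5 kcal/mol, a change of 2.6 kcal/mol.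

In this class, where 1,131 pairs of 621 reactions are counted, by size, reaction energies shift by 1.4 kcal/mol in the median and differences change by 0.4 kcal/mol; eight in ten differences change by no more than 0.8 kcal/mol; a lower member is named in the gas phase in 879 pairs; in the conductor-like model of toluene that member stays lower in 854, gives way in 1, and the call is too close in 24; that count includes this pair.

Given a further pair from this class, estimate the difference in the conductor-like model of toluene by the one in the gas phase; eight times out of ten the two lie within 0.8 kcal/mol; of the 879 ranked pairs the ranking survives in 854; the 0.4 kcal/mol of a difference compares with 1.4 kcal/mol for a reaction energy on its own: at least double; agreement between the two settings is counted; the accuracy of the continuum model is a separate matter.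

The rule, applied to this pair, misses by 2.6 kcal/mol, outside the 0.8 kcal/mol allowed; in the gas phase as in the conductor-like model of toluene, the lower reaction energy belongs to the trifluoromethyl member.

How often such an estimate holds was counted on some computed cases of the class; for further cases it may hold less often.

On the same geometries the more reliable ωB97M-V/def2-TZVP gives gas-phase reaction energies of -47.7 kcal/mol for the methyl member and -59.2 kcal/mol for the trifluoromethyl member.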